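Student: How high is the barrier when `OCC1(O)CC1` gives up dihydrogen and splits in two, and how near did a guess from the structures alone come?

Let me begin with what the forecaster could see and what stayed hidden. It saw the drawn structures, the list of bonds that change, and the method and medium to be used. It saw no number of the calculation. The whole step reads `C1C[C:4]1([OH:3])[CH2:1][OH:8]>>C1C[C:4]1=[O:3].[H][H].[O:8]=[CH2:1]`. In the reactant, C4 is a ring carbon of the three-membered ring and carries the hydroxyl group made of O3 and H3. C4 is also bonded to the methylene carbon C1, and C1 carries the other hydroxyl group, O8 with H8. Between reactant and products, O8-H8 breaks, O3-H3 breaks, C1-C4 breaks, and H8-H3 forms. O8-C1 rises to a double bond, and so does C4-O3. The products are `O=C1CC1`, `[H][H]` and `C=O`. The reacting atoms form a ring of six atoms at the transition state.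

Now the reasoning of the forecast. The forecaster reasoned that cleaving two strong bonds from oxygen to hydrogen and one carbon-carbon bond in a single event should be costly. It reasoned that the two new carbonyl bonds would be only partly formed at the saddle point, so that they could repay only part of that cost. The forecaster thought that turning C4 into the carbonyl carbon of a small-ring ketone would push the barrier up. The forecaster held that C1 would get no help from any stabilising group. It reasoned that the small ring should weaken the carbon-carbon bond somewhat, which would offset part of the penalty, but that premise is mistaken: C1-C4 lies outside the three-membered ring, which if anything strengthens such a bond. On geometry, the forecaster pictured the two hydrogens as already close, with the new bond expected to be still stretched beyond its final length. Each bond from oxygen to hydrogen was expected to be lengthened but still holding. The forecaster judged that the carbon-carbon bond would be partly broken and the carbonyl bonds partly formed, so it guessed a central transition state.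

Then the calculation, geometry first. The reactant has O8-H8 measuring 0.96 Å in the reactant as the data set optimised it, O3-H3 measuring 0.96 Å and C1-C4 measuring 1.50 Å. The saddle point shows 0.86 Å for H8-H3 and 1.41 Å for O8-H8 and 2.06 Å for C1-C4 and 1.40 Å for O3-H3 at the transition state. For reference, the calculation gives H8-H3 measuring 0.75 Å in the products as the data set optimised them together.

To ask how far each bond has come we need a yardstick: by bond order is meant the Wiberg bond order in the IAO basis, by charge the IAO charge, at B3LYP-D3(BJ)/def2-SVP on the data set's geometries. On the two bonds from oxygen to hydrogen: O8-H8 has made 66% of its change in bond order at the transition state, and O3-H3 has made 64% of its change in bond order. On the other two: C1-C4 has made 61% of its change in bond order, and H8-H3 has made 53% of its change in bond order. As an average, the four forming and breaking bonds have made 61% of their change in bond order on average. The calculation also gives a synchronicity of 0.96 at the transition state. The two carbonyl bonds show a bond order of 1.54 for O8-C1 at the transition state and a bond order of 1.48 for C4-O3.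

Now the energies, and a convention for them: what follows is electronic energy at ωB97X-D3/def2-TZVP in the gas phase wherever nothing else is named, with each barrier counted from the reactant as the data set optimised it. The energies at ωB97X-D3/def2-TZVP are those of the data set of Grambow, Pattanaik and Green; the set checked that the motion of the imaginary mode fits the bonds that change and reports no path followed down from the saddle point; bond orders, charges and any energy named at B3LYP-D3(BJ)/def2-SVP are ours, on the data set's geometries. The calculation gives a 113.0 kcal/mol barrier in electronic energy at ωB97X-D3/def2-TZVP in the gas phase (above the reactant as the data set optimised it). For the balance between the two sides it gives a reaction energy of 52.8 kcal/mol in electronic energy at ωB97X-D3/def2-TZVP in the gas phase (between the two sides as the data set optimised them). For the way back it gives a reverse barrier of 60.2 kcal/mol in electronic energy at ωB97X-D3/def2-TZVP in the gas phase (above the products as the data set optimised them together, as one complex).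

That leaves the verdicts, item by item. On the barrier: the blind forecast of 68.0 kcal/mol for the barrier in electronic energy at ωB97X-D3/def2-TZVP in the gas phase (above the reactant as the data set optimised it) came out 45.0 kcal/mol too low. On the new bond between the hydrogens: the blind forecast of 1.00 Å for H8-H3 at the transition state came out 0.14 Å too long, which counts as a hit. On the hydroxyl bond at O8: the forecast of 1.30 Å for O8-H8 came out 0.11 Å too short, which counts as a hit. On the position of the saddle point: the blind forecast that the transition state would be central does not hold: the transition state is late.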